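`C[C:3]1=[C:1](Cl)[O:4][C:10](=[O:7])[C:6]1=[O:8]`

Look first at the five-membered ring as drawn. C1 carries a chlorine atom and C3 a methyl group, and the ring double bond joins those two atoms. O4 links C1 to C10. C10 and C6 each carry a carbonyl oxygen, O7 and O8, and they stand side by side. You can write the step like this: `C[C:3]1=[C:1](Cl)[O:4][C:10](=[O:7])[C:6]1=[O:8]>>C[C:3]([C:1](Cl)=[O:4])=[C:6]=[O:8].[C-:10]#[O+:7]`. As drawn, from left to right, this step is a loss of carbon monoxide from a furan-2,3-dione to an alpha-oxoketene.

What has to change? O4-C10 breaks and C10-C6 breaks, so C10 leaves with O7 as carbon monoxide. O4-C1 rises to a double bond, C6-C3 rises to a double bond, C10-O7 rises to a triple bond, and C3-C1 drops to a single bond.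

Which of the two breaking bonds goes first? You would expect the link between two carbonyl carbons to be weak, so C10-C6 should stretch first. The forecaster thought lone-pair donation from O4 into the C10 carbonyl should stiffen O4-C10. The forecaster expected that bond to give way only once C1 could accept O4 as a carbonyl oxygen. The forecaster pictured two stages: first a stretched C10-C6 bond with the carbon monoxide fragment still tethered through O4, then the rupture of O4-C10. The forecaster guessed a central transition state. The forecaster reasoned that ordinary heating should suffice for this ring and that the chlorine and methyl groups should perturb the barrier little.

Now let us walk the path. Energies are given in electronic energy at B3LYP-D3(BJ)/def2-SVP in the gas phase, unless something else is named, and a barrier is counted from the minimum at the reactant end of the path. Bond orders are Wiberg bond orders in the IAO basis and charges are IAO charges. Keep your eye on O4-C10 and C10-C6: at 2% of the stretch of the path in which the bonds change the electronic energy at B3LYP-D3(BJ)/def2-SVP in the gas phase is 4.5 kcal/mol above the minimum at the reactant end of the path, with O4-C10 at 1.51 Å (bond order 0.81), C10-C6 at 1.57 Å (0.86).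

Where does the transition state lie? The transition state comes at 50% of the stretch of the path in which the bonds change. The blind forecast that the transition state would be central does not hold: judged by how far the bond changes have come, the transition state is late.

How high is that saddle? The calculation gives a barrier of 21.7 kcal/mol in electronic energy above the minimum at the reactant end of the path at B3LYP-D3(BJ)/def2-SVP in the gas phase. Beside it stands a barrier of 22.3 kcal/mol in electronic energy above the minimum at the reactant end of the path at ωB97M-V/def2-TZVP//B3LYP-D3(BJ)/def2-SVP in the gas phase. On the height, the blind forecast of 30.0 kcal/mol for the barrier in electronic energy above the minimum at the reactant end of the path at B3LYP-D3(BJ)/def2-SVP in the gas phase was 8.3 kcal/mol too high.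

Do O4-C10 and C10-C6 change together or one after the other? O4-C10 reaches half of its change at 20% of the stretch of the path in which the bonds change, while C10-C6 reaches half of its change at 50% of that stretch. At the transition state, O4-C10 is further along than C10-C6. As for the sequence, the blind forecast that C10-C6 would change before O4-C10 along the path does not hold: along the path C10-C6 lags behind O4-C10.

And the shape of the profile? The forecast that the path would run in two stages does not hold: the path runs in one stage.

Where do O4-C10 and C10-C6 stand near the close of the stretch? At 99% of the stretch of the path in which the bonds change the electronic energy at B3LYP-D3(BJ)/def2-SVP in the gas phase is 15.3 kcal/mol above the minimum at the reactant end of the path, with O4-C10 at 2.52 Å (bond order 0.05), C10-C6 at 2.64 Å (0.06).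

The point at 99% of that stretch is not the path's end: its energy stands 6.1 kcal/mol above the minimum at the product end of the path. For the whole step the calculation gives a reaction energy of 9.2 kcal/mol in electronic energy between the minima at the two ends of the path at B3LYP-D3(BJ)/def2-SVP in the gas phase.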